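Which bonds are new on the product side of the step `CO[B:6](OC)[CH2:5][CH:8]=[CH2:3].CC[CH:7]=[O:9]>>CC[C@@H:7]([CH2:3][CH:8]=[CH2:5])[O:9][B:6](OC)OC`, and which are gone?

Two methoxy groups and an allyl chain sit on the boron atom B6 of `CO[B:6](OC)[CH2:5][CH:8]=[CH2:3]`, dimethyl allylboronate; the chain is attached through the methylene carbon C5 and ends in the methylene carbon C3, which is double-bonded to C8. The other reactant, `CC[CH:7]=[O:9]`, is propanal: its carbonyl carbon C7 carries an ethyl group and a hydrogen atom and is double-bonded to the oxygen atom O9. The product side holds one molecule, `CC[C@@H:7]([CH2:3][CH:8]=[CH2:5])[O:9][B:6](OC)OC`, a borate ester.

As drawn, from left to right, this step is an allylboration of an aldehyde.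

Two bonds form. C3-C7 joins the methylene end of the allyl chain to the carbonyl carbon, and B6-O9 joins the boron atom to the carbonyl oxygen. One bond breaks: C5-B6 is lost. Within the chain, C3-C8 drops to a single bond and C8-C5 rises to a double bond, which makes C5 the new methylene end. O9-C7 drops to a single bond. In the product, C7 is a stereocentre, drawn with one configuration, and B6 carries three oxygen atoms.

Both reaction energies are taken between the separate, relaxed molecules of the two sides, the reactant side's energy being taken off the product side's; energies, geometries and harmonic frequencies alike come from B3LYP-D3(BJ)/def2-SVP, gas phase; in this class two molecules become one. This step's reaction energy is -45.4 kcal/mol in electronic energy and -41.6 kcal/mol with zero-point energy: a correction of +3.8 kcal/mol. Every vibration keeps some energy even at absolute zero, its zero-point energy; one molecule made from two has more vibrations than the two had together. Over 22,029 computed steps of every class in which two molecules become one (up to 28 non-hydrogen atoms), +4.5 kcal/mol is the median correction, and from +3.4 kcal/mol to +5.6 kcal/mol lie four in five; where no class is known, add 4.5 kcal/mol to the electronic reaction energy and keep a margin of 1.1 kcal/mol. That count is mostly of cycloadditions, though, and a whole class of any kind can lie outside its margin. The 98 steps counted for this class have their median correction at +4.0 kcal/mol, and four in five of the corrections lie between +3.3 kcal/mol and +4.6 kcal/mol; this step lies inside that range. The finer rule puts the reaction energy with zero-point energy of a further step of the class at its electronic reaction energy plus 4.0 kcal/mol, margin 0.7 kcal/mol, as far as that range reaches from the median; what the margin covers is the correction's spread, not the error of a reaction energy. For this step the coarser estimate is -40.9 kcal/mol, the computed value -41.6 kcal/mol: 0.7 kcal/mol away, inside the coarser rule's margin of 1.1 kcal/mol. With the class known, -45.4 kcal/mol plus 4.0 kcal/mol comes to -41.4 kcal/mol, which leaves 0.2 kcal/mol to the computed -41.6 kcal/mol, inside the class's margin of 0.7 kcal/mol; the nearer estimate is the class's.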